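The forecaster could see the drawn structures, the bonds that change, and the method that was going to be applied. It could see no energy, no length and no bond order from the calculation itself.

What do the structures say? The reactant is `C=[C:3](O)[O:6][C:8](=O)[NH2:2]`, and it goes over into `O=[C:8]=[O:6]` and `C=[C:3](O)[NH2:2]`. O6 links C3 to C8, and C8 carries N2. For the amino group to end on C3, C3-N2 forms, C3-O6 breaks and C8-N2 breaks. The reacting atoms N2, C8, O6 and C3 close a ring of four atoms at the transition state.

How high did the forecaster think the climb would be? The forecaster reasoned that a four-centre shift is poorly set up, because the lone pair on nitrogen would have to approach C3 off its ideal line while the old bonds break at sharp angles. It reasoned that this should push the barrier up. The forecaster thought that the leaving oxygen, on its way into carbon dioxide, would bring some relief. It reasoned that the cost of giving up the bond from nitrogen to the carbamate carbon should be repaid as carbon dioxide takes shape.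

What geometry did it picture? The forecaster expected the new bond from nitrogen to C3 to be still long at the saddle point. It expected the bond from nitrogen to C8 to be stretched yet not severed. The forecaster judged that the reorganisation demanded by a four-membered ring should leave the transition state central.

Now to the computed geometry, beginning with the new bond. The optimised saddle point has C3-N2 at 1.90 Å at the transition state, against C3-N2 at 1.41 Å at the product end of the path. On this distance, the blind forecast of 1.95 Å for C3-N2 at the transition state is 0.05 Å longer than the calculated value and counts as a hit.

The next bond to ask about is the one that ties nitrogen to the carbamate carbon. It starts as C8-N2 at 1.36 Å at the reactant end of the path, and the saddle point shows C8-N2 at 1.50 Å at the transition state. The forecast of 1.70 Å for C8-N2 is 0.20 Å longer than the calculated value.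

The third bond of the ring had no guess attached to it. The calculation finds C3-O6 at 1.37 Å at the reactant end of the path and C3-O6 at 1.80 Å at the transition state.

What moves at the saddle point? The structure has a single imaginary frequency of 662i cm-1. Within that mode, C3-N2 makes up 48% of the stretching of the three forming and breaking bonds in the imaginary mode, C3-O6 makes up 47% of the stretching of the three forming and breaking bonds in the imaginary mode, and C8-N2 makes up 5% of the stretching of the three forming and breaking bonds in the imaginary mode.

How far has each bond come? A convention is needed here: by bond order is meant the Wiberg bond order in the IAO basis, by charge the IAO charge, at B3LYP-D3(BJ)/def2-SVP. By that measure, C3-N2 stands at 41% of its change in bond order at the transition state, C3-O6 stands at 54% of its change in bond order, and C8-N2 stands at 30% of its change in bond order. In addition, on average the three forming and breaking bonds stand at 42% of their change in bond order. As for the sequence, along the path C8-N2 lags behind C3-O6, and the path has a single stage. Concerning the place of the saddle point along the way: the blind forecast that the transition state would be central holds: this is a central transition state.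

Where does the step end in energy? For the energies, what follows is electronic energy at ωB97M-V/def2-TZVP on geometries from B3LYP-D3(BJ)/def2-SVP in the gas phase wherever nothing else is named, with each barrier counted from the minimum at the reactant end of the path. Between its two ends the step has a reaction energy of -11.3 kcal/mol in electronic energy between the minima at the two ends of the path at ωB97M-V/def2-TZVP//B3LYP-D3(BJ)/def2-SVP in the gas phase.

How high is the climb? The saddle point stands for a barrier in electronic energy above the minimum at the reactant end of the path at ωB97M-V/def2-TZVP//B3LYP-D3(BJ)/def2-SVP in the gas phase that comes to 58.3 kcal/mol. Set against this, the blind forecast of 42.0 kcal/mol for the barrier in electronic energy above the minimum at the reactant end of the path at ωB97M-V/def2-TZVP//B3LYP-D3(BJ)/def2-SVP in the gas phase lies 16.3 kcal/mol under the calculated value.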